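Take the structures as drawn and look at what sits on the reacting atoms: `Cc1cccc([C:8]#[N+:3][S-:1])c1.CS[C:4]#[CH:7]>>CS[c:4]1[s:1][n:3][c:8](-c2cccc(C)c2)[cH:7]1`. The step drawn here, read from left to right, is a 1,3-dipolar cycloaddition of a nitrile sulfide to an alkyne.

What do you have on the left? A chain of three atoms, C8, N3 and S1, with C8 triple-bonded to N3 and N3 single-bonded to S1. N3 carries the formal positive charge and S1 the formal negative one. C8 bears a benzene ring, and that ring has a methyl group meta to C8. S1 stands at the end of the chain, with N3 as its one neighbour.

And the partner? You have a terminal alkyne, with C4 triple-bonded to C7. C7 bears one hydrogen. C4 bears a methylthio group, attached through its sulfur atom.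

Which bonds are new? Two bonds form. C8-C7 joins the carbon that bears the aryl group to the carbon that bears the hydrogen. S1-C4 joins the negatively charged sulfur to the carbon that bears the methylthio group. N3 and S1 stay bonded to each other.

What becomes of the two triple bonds? C8-N3 and C7-C4 are triple as drawn on the left, and neither is triple in the product. That product has a new five-membered ring made up of S1, N3, C8, C7 and C4, and it carries no formal charges. On this ring, C8 keeps the aryl group, C7 its hydrogen and C4 the methylthio group.

Geometries from B3LYP-D3(BJ)/def2-SVP; on them electronic energies in the gas phase, barriers from the separated molecules. -7.4 kcal/mol: by so much this step's barrier moves from B3LYP/def2-SVP, 12.9 kcal/mol, to B3LYP-D3(BJ)/def2-SVP, 5.5 kcal/mol. The class's own record, 298 steps computed alike: a median move of -8.1 kcal/mol, eight of ten from -10.0 kcal/mol to -6.1 kcal/mol: this step lies inside that span. What to allow for on a next step of this class computed alike: 2.0 kcal/mol around the barrier at B3LYP/def2-SVP with the class's median added, as in eight of ten or more of these steps. This step's own sum, 4.8 kcal/mol, misses its barrier at B3LYP-D3(BJ)/def2-SVP by 0.7 kcal/mol: within the allowance.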